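The forecaster saw the drawn reaction, the bonds that change, the level and the medium, and no number from the calculation. The drawing is this: `[cH:2]1[cH:6][cH:3][n:8][n:7][cH:9]1.CC(C)C(=O)[CH:11]=[CH2:1]>>CC(C)C(=O)[C@@H:11]1[C@H:9]2[CH:2]=[CH:6][C@H:3]([N:8]=[N:7]2)[CH2:1]1`.

The step drawn here, read from left to right, is a Diels-Alder reaction of an azine with an alkene.

Partner A is `[cH:2]1[cH:6][cH:3][n:8][n:7][cH:9]1`, which bears C2, C3, C6, N7, N8 and C9, and partner B is `[CH2:1]=[CH:11]C(=O)C(C)C`, which bears C1 and C11. Partner A is a six-membered ring with N7 and N8 side by side. Partner B carries an alkene made of C1 and C11, with the ketone on C11. Two bonds form, C3-C1 and C9-C11. C3 and C9 become bridgeheads, joined by three two-atom links: C2-C6, N8-N7 and C1-C11. In the product, N8-N7 and C2-C6 each rise to a double bond. C1-C11 drops to a single bond, and so do C3-N8, N7-C9, C6-C3 and C2-C9.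

The forecaster reasoned that two things would push the barrier up. The ring would have to give up its aromatic stabilisation on the way to the transition state, and the forecaster argued that no substituent on the alkene could fully offset that cost. The forecaster judged the electronic match to be poor because it reasoned that both partners were electron-poor. Neither partner should donate strongly into the other, and the forecaster expected a weak stabilising interaction at the transition state. The forecaster assumed that starting the count from a loosely bound complex would change the climb only slightly.

For the two new bonds, the forecaster reasoned that the ketone would polarise the alkene and make C1 the more reactive end. It expected C11 to be encumbered by the acyl group and electronically deactivated. C3-C1 should therefore be the shorter of the two forming bonds at the transition state, and C9-C11 should be the longer. The forecaster reasoned that the ring would have to be broken into before bonding paid off. The forecaster concluded that the transition state would be central because the two bonds would still be clearly long.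

Geometry comes first. In the calculation the saddle point has a single imaginary frequency of 539i cm-1, and the path has a single stage. The optimised structure has a C3-C1 distance of 2.02 Å at the transition state. The forecast of 2.15 Å for C3-C1 turned out 0.13 Å too long, which counts as a hit. The other new bond stands at a C9-C11 distance of 2.17 Å. The forecast of 2.40 Å for C9-C11 turned out 0.23 Å too long. The product end of the path brings a C3-C1 distance of 1.56 Å at the product end of the path and a C9-C11 distance of 1.58 Å.

Next come the electrons shared in these bonds. Charges are IAO charges and bond orders are Wiberg bond orders in the IAO basis, at B3LYP-D3(BJ)/def2-SVP. The two new bonds show C3-C1 with a bond order of 0.49 at the transition state and C9-C11 with a bond order of 0.38. Around the ring, the same structure carries N8-N7 with a bond order of 1.66, C2-C6 with a bond order of 1.64 and C3-N8 with a bond order of 1.19. The old alkene bond stands at C1-C11 with a bond order of 1.39.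

How far have the two new bonds come? C3-C1 has made 51% of its change in bond order, and C9-C11 has made 41% of its change in bond order. The two forming bonds have made 46% of their change in bond order on average. The blind forecast that the transition state would be central holds: the transition state is central.

Now the energy, which is what a chemist planning this step wants to see. The level is ωB97M-V/def2-TZVP//B3LYP-D3(BJ)/def2-SVP in the gas phase, the energies are given in free energy (harmonic, 1 M) and a barrier is counted from the complex of the two partners, unless something else is named. The price of bending the two molecules into their saddle-point shapes comes next: the electronic distortion energy of partner A at B3LYP-D3(BJ)/def2-SVP in the gas phase, 27.6 kcal/mol, is larger than that of partner B, 13.0 kcal/mol. Against that stands an electronic interaction energy of -21.4 kcal/mol between the two distorted partners at the transition state at B3LYP-D3(BJ)/def2-SVP in the gas phase.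

Across the whole step, the calculation has a reaction energy of 2.0 kcal/mol between the minima at the two ends of the path, in free energy (harmonic, 1 M) at ωB97M-V/def2-TZVP//B3LYP-D3(BJ)/def2-SVP in the gas phase.

That leaves the climb from the complex. One set of structures, the saddle point and the minima on both sides as optimised at B3LYP-D3(BJ)/def2-SVP, gives a barrier in free energy (harmonic, 1 M) above the complex of the two partners in the gas phase of 31.4 kcal/mol at B3LYP-D3(BJ)/def2-SVP, 32.4 kcal/mol at M06-2X/def2-TZVP, 27.7 kcal/mol at PBE0-D3(BJ)/def2-TZVP, 35.0 kcal/mol at ωB97X-D/def2-TZVP and 32.6 kcal/mol at ωB97M-V/def2-TZVP. The blind forecast of 33.0 kcal/mol for the barrier in free energy (harmonic, 1 M) above the complex of the two partners at ωB97M-V/def2-TZVP//B3LYP-D3(BJ)/def2-SVP in the gas phase turned out 0.4 kcal/mol too high, which counts as a hit.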